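In `[H]/N=C\[C:8]([O:1][CH:7]=O)=[CH:3]/C>>[H]/N=C\[C:8](=[O:1])[CH:3](C)[CH:7]=O` the reactant has an oxygen, O1, and an imine group on C8, and a methyl group and a hydrogen on C3, the other end of the carbon-carbon double bond; O1 carries a formyl group through its carbon, C7. In this step a carbon-carbon bond forms, a carbon-oxygen bond breaks, a carbon-oxygen single bond becomes a double bond and a carbon-carbon double bond becomes a single bond; the steps of its class, steps that start from one molecule, taken from a public data set and computed anew, all share this pattern of bonds between the same elements. For the class it counts which bonds change and which of them share an atom, nothing else in the molecule; no member has more than 10 non-hydrogen atoms. The starting molecule is an enol formate: O1 links C8 to C7, and C7 bears a hydrogen and a doubly bonded oxygen. The imine group on C8 is a carbon with one hydrogen, doubly bonded to a nitrogen with one hydrogen of its own. O1 and C3 are both bonded to C8, so the formyl group passes between two atoms that share a neighbour. C3-C7 forms and C7-O1 breaks, while C8-O1 rises to a double bond and C3-C8 drops to a single bond. At the saddle point the reacting atoms C3, C7, O1 and C8 form a ring of four atoms. The product is a ketone at C8, with O1 as its carbonyl oxygen, and C3 now bears the new formyl group, an aldehyde at C7, next to its methyl group and hydrogen. Counted from the minimum at the reactant end of the path: electronic energies, gas phase, geometries from B3LYP-D3(BJ)/def2-SVP throughout. Between B3LYP-D3(BJ)/def2-SVP and ωB97M-V/def2-TZVP this step's barrier moves by +1.7 kcal/mol: from 43.7 kcal/mol to 45.4 kcal/mol. Eight of ten of the 82 steps of its class computed alike show a move between -0.2 kcal/mol and +2.8 kcal/mol, with a median of +1.4 kcal/mol: this step lies inside that span. Here the allowance outweighs the class's median move, +1.4 kcal/mol; what carries over to a next step computed alike is the barrier at B3LYP-D3(BJ)/def2-SVP plus the class's median, with an allowance of 1.6 kcal/mol, as an estimate of the barrier at ωB97M-V/def2-TZVP: the sum lay that near in eight of ten or more of the steps counted. This step's own barriers, 43.7 kcal/mol at B3LYP-D3(BJ)/def2-SVP and 45.4 kcal/mol at ωB97M-V/def2-TZVP, differ by 1.7 kcal/mol; with the median added the sum reads 45.1 kcal/mol and misses by 0.3 kcal/mol: within the allowance. This step is itself among the 82 steps counted.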